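How high is the barrier of the step `CC(C)(C)[N+:7](=[CH2:2])[O-:5].C[CH:4]=[CH2:9]>>CC(C)(C)[N:7]1[CH2:2][CH2:9][C@@H:4](C)[O:5]1`, and on which choices does that figure depend? N7 bears a tert-butyl group and stands between the methylene carbon C2 and O5, which carries the formal negative charge, while N7 carries the formal positive charge. On the alkene, C4 bears a methyl group and C9 is the terminal methylene carbon. C2-C9 and O5-C4 form, so a five-membered ring closes through N7. C2-N7 and C9-C4 each drop to a single bond. The step drawn here, read from left to right, is a 1,3-dipolar cycloaddition of a nitrone to an alkene. The saddle point in the calculation is exo, and its reacting atoms form a ring of five.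

The forecaster reasoned that neither partner carried strongly activating groups. It thought that the tert-butyl group would raise the barrier a little and that the methyl group would lower it slightly. The barrier should then be that of an ordinary unactivated pair of partners. The forecaster expected the step to run strongly downhill because two pi bonds were traded for two sigma bonds and a formal charge separation was lost. It assumed that bare electronic energies would exaggerate the exothermicity somewhat.

What follows is electronic energy at ωB97M-V/def2-TZVP on geometries from B3LYP-D3(BJ)/def2-SVP in the gas phase, with each barrier counted from the separated molecules, wherever nothing else is named. The climb to the saddle point comes out as an 11.9 kcal/mol barrier at ωB97M-V/def2-TZVP//B3LYP-D3(BJ)/def2-SVP in the gas phase, in electronic energy, above the separated molecules. For this climb, the blind forecast of 15.0 kcal/mol for the barrier in electronic energy above the separated molecules at ωB97M-V/def2-TZVP//B3LYP-D3(BJ)/def2-SVP in the gas phase turned out 3.1 kcal/mol too high.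

Now the kind of energy. Zero-point energy is the vibrational energy that a molecule keeps even in its lowest state. Including it gives a 13.6 kcal/mol barrier at ωB97M-V/def2-TZVP//B3LYP-D3(BJ)/def2-SVP in the gas phase, in electronic energy with zero-point energy, above the separated molecules. Enthalpy leads to a 12.9 kcal/mol barrier at ωB97M-V/def2-TZVP//B3LYP-D3(BJ)/def2-SVP in the gas phase, in enthalpy, above the separated molecules. With free energy the climb stands at a 26.2 kcal/mol barrier at ωB97M-V/def2-TZVP//B3LYP-D3(BJ)/def2-SVP in the gas phase, in free energy (harmonic, 1 atm), above the separated molecules. A separate treatment of the low modes brings a 26.5 kcal/mol barrier at ωB97M-V/def2-TZVP//B3LYP-D3(BJ)/def2-SVP in the gas phase, in free energy (low modes after Grimme, 1 atm), above the separated molecules. The standard state is the final choice, with the harmonic route giving a 24.3 kcal/mol barrier at ωB97M-V/def2-TZVP//B3LYP-D3(BJ)/def2-SVP in the gas phase, in free energy (harmonic, 1 M), above the separated molecules and the low-mode route giving a 24.6 kcal/mol barrier at ωB97M-V/def2-TZVP//B3LYP-D3(BJ)/def2-SVP in the gas phase, in free energy (low modes after Grimme, 1 M), above the separated molecules.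

The starting point of the count is a choice as well. The complex that the two partners form offers a second zero, and from it the calculation has a 16.2 kcal/mol barrier at ωB97M-V/def2-TZVP//B3LYP-D3(BJ)/def2-SVP in the gas phase, in electronic energy, above the complex of the two partners. Free energy from that same zero gives a 19.0 kcal/mol barrier at ωB97M-V/def2-TZVP//B3LYP-D3(BJ)/def2-SVP in the gas phase, in free energy (low modes after Grimme, 1 atm), above the complex of the two partners.

The step leads on to the ring. The path ends with a reaction energy of -29.2 kcal/mol at ωB97M-V/def2-TZVP//B3LYP-D3(BJ)/def2-SVP in the gas phase, in electronic energy, between the minima at the two ends of the path. The geometry method shows a reaction energy of -24.1 kcal/mol at B3LYP-D3(BJ)/def2-SVP in the gas phase, in electronic energy, between the minima at the two ends of the path. The two sides show a reaction energy of -35.9 kcal/mol at ωB97M-V/def2-TZVP//B3LYP-D3(BJ)/def2-SVP in the gas phase, in electronic energy, between the separate, relaxed molecules of the two sides. The blind forecast of -28.0 kcal/mol for the reaction energy in electronic energy between the separate, relaxed molecules of the two sides at ωB97M-V/def2-TZVP//B3LYP-D3(BJ)/def2-SVP in the gas phase turned out 7.9 kcal/mol too high.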